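Notes to self on the fragmentation of `C=COC(=C)N`, labelled `C=[CH:7][O:6][C:5](=C)[NH2:8]`. Read the drawing before anything else. O6 sits between two carbons that each belong to an alkene. C7 carries a terminal methylene group on its other side. C5 carries its own methylene group and also the amino nitrogen N8. C5 is bonded to both heteroatoms, and C7 is bonded only to O6 among the reacting atoms.

The products are `C=[C:5]=[O:6]` and `C=[CH:7][NH2:8]`. To get there, N8-C7 forms, C7-O6 breaks and C5-N8 breaks. C5-O6 rises to a double bond in the first product. The four atoms C5, O6, C7 and N8 make a ring of four atoms at the transition state.

What would one expect from the structures alone? The forecaster reasoned that orbitals should line up poorly in a ring of this size. It reasoned that both breaking bonds should be stiffened by conjugation of a lone pair with the neighbouring alkene. The forecaster thought that a cumulated product should offer no real thermodynamic help, and it concluded that the barrier should be costly. On the sequence, the forecaster pictured the nitrogen lone pair as the only nucleophilic handle. N8 would lean toward C7 while the bond from C7 to oxygen stretched. The forecaster thought that N8 would release C5 only once the new bond to C7 was largely made. It expected the saddle point to lie roughly midway, and it expected the path to run in two distinguishable stages through that one saddle: vinyl transfer, then expulsion of the cumulated fragment.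

Now the calculation. Conventions, so I do not have to look them up again: energies are given in electronic energy at B3LYP-D3(BJ)/def2-SVP in the gas phase, unless something else is named, and a barrier is counted from the minimum at the reactant end of the path. Also, by bond order is meant the Wiberg bond order in the IAO basis.

Start at the reactant end and look at where N8 stands relative to C7, with both old bonds for comparison: at 3% of the stretch of the path in which the bonds change the electronic energy at B3LYP-D3(BJ)/def2-SVP in the gas phase is 19.9 kcal/mol above the minimum at the reactant end of the path, with N8-C7 at 2.23 Å (bond order 0.07), C7-O6 at 1.43 Å (0.95), C5-N8 at 1.41 Å (1.07).

Where is the top? In the calculation, the transition state lies at 34% of the stretch of the path in which the bonds change. The climb to it comes out as a barrier of 57.3 kcal/mol in electronic energy above the minimum at the reactant end of the path at B3LYP-D3(BJ)/def2-SVP in the gas phase. A single point on the same geometry gives a barrier of 56.3 kcal/mol in electronic energy above the minimum at the reactant end of the path at ωB97M-V/def2-TZVP//B3LYP-D3(BJ)/def2-SVP in the gas phase. On the height, the blind forecast of 48.0 kcal/mol for the barrier in electronic energy above the minimum at the reactant end of the path at B3LYP-D3(BJ)/def2-SVP in the gas phase lies 9.3 kcal/mol under the calculated value. As for the placement of the saddle, the blind forecast that the transition state would be central holds: judged by how far the bond changes have come, the transition state is central.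

Next thing to watch is the far side of the saddle. The question there is what the ring looks like once the vinyl carbon has two heteroatom neighbours to choose from, and what the bond between C5 and nitrogen is doing. Past the top, at 51% of the stretch of the path in which the bonds change the electronic energy at B3LYP-D3(BJ)/def2-SVP in the gas phase is 44.5 kcal/mol above the minimum at the reactant end of the path, with N8-C7 at 1.54 Å (bond order 0.89), C7-O6 at 2.00 Å (0.18), C5-N8 at 1.55 Å (0.77).

Which bonds move as a pair? For the making and breaking at C7, along the path N8-C7 and C7-O6 change together. The third bond has its own mark on the path: C5-N8 reaches half of its change at 66% of the stretch of the path in which the bonds change. Concerning the sequence, the blind forecast that C7-O6 would change before C5-N8 along the path holds: along the path C5-N8 lags behind C7-O6.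

Last item to log is the overall shape of the profile. The forecast that the path would run in two stages does not hold: the path runs in one stage.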